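The reactant `COC(=O)C[C:5]1=[CH:6][C@:3](C)([C:7](=O)OC)[CH:2]=[CH:1]1` is built on a five-membered carbon ring with two double bonds. One double bond joins C5 and C6, the other joins C1 and C2. C3 is the one saturated ring carbon, and it bears a methyl group and an ester group whose carbonyl carbon is C7. C3 has two ring neighbours, C6 and C2, and each of them carries one hydrogen. C6 is bonded to C5, which bears the side chain: a methylene carbon linked to a second ester group. C2 is bonded to C1, which bears only a hydrogen. The two neighbours of C3 thus differ in what stands next to them, and either one can receive the ester group.

That choice opens a fork. On the shift towards the group, `COC(=O)C[C:5]1=[CH:6][C@:3](C)([C:7](=O)OC)[CH:2]=[CH:1]1>>COC(=O)C[C:5]1=[CH:1][CH:2]=[C:3](C)[C@H:6]1[C:7](=O)OC`, C7-C6 forms and C7-C3 breaks. C3-C2 and C5-C1 each rise to a double bond, while C6-C5 and C1-C2 each drop to a single bond. C6 becomes the saturated ring carbon, with the migrated ester group directly beside the carbon that bears the side chain. On the shift to the remote carbon, `COC(=O)C[C:5]1=[CH:6][C@@:3](C)([C:7](=O)OC)[CH:2]=[CH:1]1>>COC(=O)C[C:5]1=[CH:1][C@H:2]([C:7](=O)OC)[C:3](C)=[CH:6]1`, C7-C2 forms and C7-C3 breaks. C3-C6 and C1-C5 each rise to a double bond, while C2-C1 and C5-C6 each drop to a single bond. Here C2 becomes the saturated ring carbon, and it has C1 and C3 as neighbours. The methyl group stays on C3 and the side chain stays on C5 in both products. The reactants drawn for the two paths are mirror images, but either enantiomer can take either path.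

From the structures one would expect the side chain on C5 to decide between the two paths. The forecaster reasoned that this chain would stand in the way of the ester group arriving at C6. The forecaster pictured the two ester groups pushed close together in the transition state towards C6. The forecaster thought that the alkyl group beside C6 would help a little by enriching that end of the diene. The forecaster judged that this weak benefit would be outweighed by the cost at C6. The forecaster expected that the shift to the remote carbon would have the lower barrier, and it guessed a size for the gap between the two transition states.

Barriers are counted from the reactant at its lowest located minimum; unless something else is named they are given in electronic energy, in the gas phase, at ωB97M-V/def2-TZVP//B3LYP-D3(BJ)/def2-SVP. The blind forecast that the shift to the remote carbon path would have the lower barrier does not hold: the barrier in electronic energy above the reactant at its lowest located minimum at ωB97M-V/def2-TZVP//B3LYP-D3(BJ)/def2-SVP in the gas phase on the shift towards the group path, 28.4 kcal/mol, is lower than that on the shift to the remote carbon path, 29.5 kcal/mol. As for the size of the separation, the blind forecast of 1.5 kcal/mol for the gap by which the shift to the remote carbon path would lie below the other, both barriers taken in electronic energy above the reactant at its lowest located minimum at ωB97M-V/def2-TZVP//B3LYP-D3(BJ)/def2-SVP in the gas phase, came out 2.6 kcal/mol too large.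

The saddle points come next, and bond orders are Wiberg bond orders in the IAO basis, at B3LYP-D3(BJ)/def2-SVP. The shift towards the group reaches C7-C6 at 1.86 Å and C7-C3 at 1.88 Å at the transition state of the shift towards the group path. The other branch has C7-C2 at 1.85 Å and C7-C3 at 1.88 Å at the transition state of the shift to the remote carbon path. On the first of these, C7-C6 at the transition state of the shift towards the group path, 1.86 Å, and C7-C3, 1.88 Å, are about the same. The transition state is central in both paths. Setting the two saddle points side by side, the two paths are about the same in the C7-C3 distance, the mean share of their change in bond order that the two forming and breaking bonds have made and the synchronicity, all at the transition state.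

The two energies can now be placed against each other: the barrier in electronic energy above the reactant at its lowest located minimum at ωB97M-V/def2-TZVP//B3LYP-D3(BJ)/def2-SVP in the gas phase of the shift towards the group path lies 1.1 kcal/mol below that of the shift to the remote carbon path. The shift towards the group path is favoured over the shift to the remote carbon path, of the paths computed.

The paths end in different molecules, `COC(=O)CC1=CC=C(C)[C@H]1C(=O)OC` on the shift towards the group and `COC(=O)CC1=C[C@H](C(=O)OC)C(C)=C1` on the shift to the remote carbon. For these two products, the reaction energy in electronic energy between the separate, relaxed molecules of the two sides at ωB97M-V/def2-TZVP//B3LYP-D3(BJ)/def2-SVP in the gas phase on the shift to the remote carbon path, -2.5 kcal/mol, is higher than that on the shift towards the group path, -4.9 kcal/mol. Turning to the level of the geometries themselves, the barrier in electronic energy above the reactant at its lowest located minimum at B3LYP-D3(BJ)/def2-SVP in the gas phase on the shift towards the group path, 25.4 kcal/mol, is lower than that on the shift to the remote carbon path, 26.5 kcal/mol.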